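A methyl group on one ring carbon, a hydrogen on the opposite ring carbon, and a methylsulfonyl group beside a methyl group on one alkene carbon: these are what sit at the reacting atoms of `C[c:11]1[n:7][n:2][cH:10][n:6][n:8]1.CS(=O)(=O)[C:4](C)=[CH2:9]>>CS(=O)(=O)[C@:4]1(C)[C@:11]2(C)[N:7]=[N:2][C@@H:10]([N:6]=[N:8]2)[CH2:9]1`. As drawn, from left to right, this step is a Diels-Alder reaction of an azine with an alkene.

The azine `C[c:11]1[n:7][n:2][cH:10][n:6][n:8]1` is a six-membered ring of four nitrogen atoms and two carbon atoms. The ring runs C11, N7, N2, C10, N6, N8 and back to C11, so C11 and C10 stand opposite each other, each flanked by two nitrogen atoms. C11 bears the methyl group and C10 bears the hydrogen. The alkene `[CH2:9]=[C:4](C)S(C)(=O)=O` has its double bond between C4 and C9. C4 bears the methylsulfonyl group, attached through sulfur, and a methyl group; C9 is a methylene end with two hydrogens.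

Two bonds form: C11-C4 joins the methyl-bearing ring carbon to the sulfonyl-bearing alkene carbon, and C10-C9 joins the other ring carbon to the methylene end. C4-C9 drops to a single bond. In the ring, each of C11-N7, C11-N8, N2-C10 and N6-C10 drops to a single bond, and each of N7-N2 and N8-N6 rises to a double bond. All six ring atoms stay in the molecule, and no fragment leaves in this step.

The product `C[C@:4]1(S(C)(=O)=O)[CH2:9][C@H:10]2[N:2]=[N:7][C@:11]1(C)[N:8]=[N:6]2` is bicyclic, with C11 and C10 as bridgeheads linked by three bridges of two atoms each: two nitrogen-nitrogen double bonds and one saturated carbon link. C4, C11 and C10 are drawn as stereocentres.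

The geometries come from B3LYP-D3(BJ)/def2-SVP; the barriers, electronic energies in the gas phase, count from the separated molecules. +6.1 kcal/mol: by so much this step's barrier moves from B3LYP-D3(BJ)/def2-SVP, 11.0 kcal/mol, to B3LYP-D3(BJ)/def2-TZVP, 17.1 kcal/mol. Among the 221 steps of its class computed alike the median move is +4.3 kcal/mol; between +3.6 kcal/mol and +5.5 kcal/mol lie eight of ten: this step lies over the upper end of that span. For a next step of this class computed alike: add the class's median to the barrier at B3LYP-D3(BJ)/def2-SVP and allow for 1.2 kcal/mol: so near the sum came to the barrier at B3LYP-D3(BJ)/def2-TZVP in eight of ten or more of these steps. This step's own sum, 15.3 kcal/mol, misses its barrier at B3LYP-D3(BJ)/def2-TZVP by 1.8 kcal/mol: more than the allowance.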